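`COC(=O)O[C:4]1=[CH:1][C@H:9](C)[O:5][C:6](=O)[CH2:3]1`

Read from the drawing, the ring carbon C4 carries the oxygen of a methyl carbonate group and is double-bonded to C1, which bears one hydrogen. Next along the ring comes C9, with a methyl group and a hydrogen, and C9 is bonded to the ring oxygen O5. O5 is bonded to C6, the carbonyl carbon of the lactone, and C6 is joined to C3, a methylene group that closes the ring at C4. The ring has six members. The reaction as drawn is `COC(=O)O[C:4]1=[CH:1][C@H:9](C)[O:5][C:6](=O)[CH2:3]1>>COC(=O)O[C:4](/[CH:1]=[CH:9]\C)=[CH2:3].O=[C:6]=[O:5]`.

As drawn, from left to right, this step is a retro-hetero-Diels-Alder loss of carbon dioxide from a 3,6-dihydro-2-pyranone to a diene.

Two ring bonds are lost: C3-C6 breaks and C9-O5 breaks. C3-C4 rises to a double bond, C1-C9 rises to a double bond, and C4-C1 drops to a single bond. O5-C6 rises to a double bond, and the two atoms leave with the carbonyl oxygen as `O=C=O`. The diene `[CH2:3]=[C:4](/[CH:1]=[CH:9]\C)OC(=O)OC` keeps the carbonate group on C4, C3 becomes its methylene end, and C9 keeps its methyl group, with the C1-C9 double bond drawn cis.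

The forecaster reasoned that nothing would change beyond these bonds, so the path should pass through a single transition state. It reasoned that both ring bonds would loosen within one uneven motion. The forecaster argued that the two breaking bonds would differ in their demands. It reasoned that positive or radical character at C9 would draw stabilisation from the allylic system and the methyl group. The forecaster expected O5 to be held by the carbonyl at C6 as an incipient carboxylate fragment. The forecaster thought that cleavage of C3-C6 would place electron density on C3 and, mistakenly, that this density would find stabilisation only through conjugation into C4; allylic conjugation would spread it to C1, not to the middle carbon C4. It reasoned from that mistaken premise that the carbonate oxygen on C4 would make that end less eager to receive charge. The forecaster concluded that C9-O5 would be the longer of the two at the transition state and would change earlier along the path. The forecaster judged that losing two ring bonds while gaining one new double bond and a very stable linear molecule would leave the electronic reaction roughly thermoneutral. The forecaster concluded that the transition state should lie near the middle of the path. The forecaster reasoned that the loss of carbon dioxide would need real heating, and it guessed a value for the barrier on that ground.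

For what comes next, energies are given in electronic energy at B3LYP-D3(BJ)/def2-SVP in the gas phase, unless something else is named, and a barrier is counted from the minimum at the reactant end of the path. In the same way, charges are IAO charges and bond orders are Wiberg bond orders in the IAO basis.

Does the path run as one event or as several? The blind forecast that the path would run in one stage holds: the path runs in one stage.

The atoms to watch are the ends of the two ring bonds that break. 27% into the stretch of the path in which the bonds change, the electronic energy at B3LYP-D3(BJ)/def2-SVP in the gas phase stands at 30.7 kcal/mol above the minimum at the reactant end of the path; C3-C6 is 1.57 Å long (bond order 0.88), C9-O5 is 1.94 Å long (0.60).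

Where does the transition state lie? The transition state comes at 54% of the stretch of the path in which the bonds change. The climb to it comes out as a 40.9 kcal/mol barrier in electronic energy above the minimum at the reactant end of the path at B3LYP-D3(BJ)/def2-SVP in the gas phase. Beside that figure stands a 47.3 kcal/mol barrier in electronic energy above the minimum at the reactant end of the path at ωB97M-V/def2-TZVP//B3LYP-D3(BJ)/def2-SVP in the gas phase. The blind forecast of 37.0 kcal/mol for the barrier in electronic energy above the minimum at the reactant end of the path at B3LYP-D3(BJ)/def2-SVP in the gas phase was 3.9 kcal/mol too low. Regarding its position, the blind forecast that the transition state would be central holds: judged by how far the bond changes have come, the transition state is central.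

Do the two ring bonds change together or one after the other? C9-O5 reaches half of its change at 38% of the stretch of the path in which the bonds change, and C3-C6 reaches half of its change at 64% of that stretch. At the transition state, C3-C6 is less advanced than C9-O5. As for the sequence, the blind forecast that C9-O5 would change before C3-C6 along the path holds: along the path C9-O5 changes before C3-C6.

Past the transition state, the same two ring bonds come into view once more. 74% into the stretch of the path in which the bonds change, the electronic energy at B3LYP-D3(BJ)/def2-SVP in the gas phase stands at 34.8 kcal/mol above the minimum at the reactant end of the path; C3-C6 is 2.00 Å long (bond order 0.32), C9-O5 is 2.43 Å long (0.06). At 74% of that stretch the path is not yet at its end: the energy there lies 33.2 kcal/mol above the minimum at the product end of the path. The calculation gives a reaction energy in electronic energy between the minima at the two ends of the path at B3LYP-D3(BJ)/def2-SVP in the gas phase that comes to 1.6 kcal/mol.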